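Which bonds have to be made and which broken in `O=C1CC[N+:6](=[CH2:2])[N-:5]1.CO[C:8]#[C:7]C>>CO[C:8]1=[C:7](C)[N:5]2C(=O)CC[N:6]2[CH2:2]1`, and what sits at the reacting atoms?

As drawn, from left to right, this step is a 1,3-dipolar cycloaddition of an azomethine imine to an alkyne.

Two bonds form, C2-C8 and N5-C7, and no bond breaks. Let us take the two molecules one at a time. The ring of `[CH2:2]=[N+:6]1CCC(=O)[N-:5]1` has five members: N5, N6, two methylene carbons and a carbonyl carbon. N5 carries the negative formal charge and is bonded to the carbonyl carbon and to N6. N6 carries the positive formal charge, and outside the ring it holds C2, a methylene carbon, by a double bond. The other molecule, `C[C:7]#[C:8]OC`, is an alkyne in which C8 bears a methoxy group and C7 a methyl group. On the way to the product, `CO[C:8]1=[C:7](C)[N:5]2C(=O)CC[N:6]2[CH2:2]1`, C2-N6 drops to a single bond, and C8-C7 drops from a triple to a double bond. The product carries neither formal charge. C2, N6, N5, C7 and C8 make up a new five-membered ring, which shares both nitrogen atoms with the old one.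

Each barrier stands above the separated molecules; one level serves throughout, B3LYP-D3(BJ)/def2-SVP, and the energies are electronic; the structures are the gas-phase ones throughout, and a solvent model is laid on them in single-point calculations. For this step a barrier of 4.7 kcal/mol in the gas phase stands beside one of 10.5 kcal/mol in a conductor-like polarizable continuum model of acetonitrile; that makes a shift of +5.8 kcal/mol. Among the steps counted for the class, 187 in all, the median of the shifts is +3.1 kcal/mol, and +1.7 kcal/mol to +5.7 kcal/mol is the span of eight in ten; this step, itself counted, lies above that span. If a further step of this class is in question, add 3.1 kcal/mol to the value in the gas phase, and the result estimates that step's barrier in the conductor-like model of acetonitrile; that estimate has a margin of 2.6 kcal/mol, the farthest that the span runs from its median; such a margin leaves the continuum model's own error aside; more than half of the median shift is margin here (2.6 kcal/mol of 3.1 kcal/mol): the direction carries to a further step, the size much less so. With this step's own numbers the rule reads 4.7 kcal/mol plus 3.1 kcal/mol, or 7.8 kcal/mol; in the conductor-like model of acetonitrile the calculation finds 10.5 kcal/mol; the gap, 2.7 kcal/mol, lies outside the margin; with nothing added the gap would be 5.8 kcal/mol.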